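Let us begin with the groups at the reacting atoms, and you have the whole step in front of you: `FC(F)(F)[C@@H:7]([C:6]#[CH:3])[O:2][CH:4]=[CH2:8]>>FC(F)(F)[CH:7]=[C:6]=[CH:3][CH2:8][CH:4]=[O:2]`. What sits on C7? You find a trifluoromethyl group, one hydrogen, the oxygen O2 and the alkyne carbon C6. Those are four different groups on one carbon, and C7 is drawn as a stereocentre. What stands next to C7? On one side, C6 is joined by a triple bond to C3, the alkyne end, which bears one hydrogen. On the other side, O2 links C7 to C4, which bears one hydrogen and a double bond to C8, a methylene end. So the reactant is an open chain of six reacting atoms: C8, C4, O2, C7, C6, C3. Apart from hydrogens, the one group on these six atoms is the trifluoromethyl group on C7.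

Now read the right-hand side. C4 bears O2 as the oxygen of an aldehyde and keeps its hydrogen. C8 is a methylene group joined to both C4 and C3. C3, C6 and C7 make up the allene, and the trifluoromethyl group still stands on C7, at the far end of that allene from C8.

As drawn, from left to right, this step is a propargyl Claisen-type [3,3]-sigmatropic rearrangement to an allene.

Which bonds must change to get from left to right? You can read them off atom by atom. C8-C3 forms, a new bond between the two ends of the chain. O2-C7 breaks, and that is the one bond lost outright. What happens to the four remaining bonds of the chain? C4-O2 rises to a double bond, which gives the aldehyde. C8-C4 drops to a single bond. C7-C6 rises to a double bond, and C6-C3 drops from a triple to a double bond, which gives the allene. Does any hydrogen move? Each one stays on its carbon: one on C7, one on C3, one on C4 and two on C8. At the saddle point the reacting atoms form a ring of six atoms.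

A bond's progress is the share made of its change in Wiberg bond order from end to end of the path; the energies, electronic, in the gas phase, at B3LYP-D3(BJ)/def2-SVP, count from the minimum at the reactant end of the path. 25.4 kcal/mol up to the saddle point, -26.5 kcal/mol from end to end of the path. The saddle point has C8-C3 at 2.11 Å (bond order 0.38) and O2-C7 at 1.72 Å (bond order 0.57). At the saddle point the two forming and breaking bonds have come 39% of their way on the mean; its class, 120 steps computed alike, has a median of 38%, with eight of ten from 32% to 41%: this step lies inside that span. These steps split at their median reaction energy, -24.9 kcal/mol: the more downhill half has its saddle points at a median of 37%, the other half at 40%: in this class the bonds have come less far at the saddle points of the more downhill steps; this step is of the more downhill half. Its class beside two others computed alike, in the order of their median reaction energies; each gives that median and the median of how far the bonds have come at the saddle points: a retro-Diels-Alder loss of dinitrogen from the bicyclic adduct of an azine and an alkene, 196 steps: -35.2 kcal/mol, 39%; this step's class, 120 steps: -24.9 kcal/mol, 38%; a loss of dihydrogen from a five-membered ring (a 1,4-elimination across the ring), 128 steps: +10.1 kcal/mol, 47%. A next step of this step's class has 6 points to allow for around the class's median: eight of ten or more of its steps keep within that; less far the more downhill that next step is.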